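Notes to self on this step. On and next to the reacting atoms, as drawn in `CCC[C:9]1=[C:6](Cl)[CH2:2][C:7](=[O:8])[CH2:4]1>>CCC[C:9]([C:6](Cl)=[CH2:2])=[CH2:4].[C-:7]#[O+:8]`: C7 is the carbonyl carbon, with O8 on it, and its two ring neighbours are the methylene carbons C2 and C4. C2 sits next to C6, which carries the chlorine. C4 sits next to C9, which carries the propyl chain. C6 and C9 share the ring double bond. The ring of the reactant has five members. On the right of the arrow stand a diene and carbon monoxide. The four carbons of the diene run C2, C6, C9, C4, with C2 and C4 now methylene ends, and the chlorine and the propyl chain stay where they were. C7 and O8 leave as carbon monoxide. Reading the bonds off the drawing: C2-C7 and C4-C7 break. C2-C6 and C9-C4 each rise to a double bond. C6-C9 drops to a single bond. C7-O8 rises to a triple bond.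

As drawn, from left to right, this step is a cheletropic loss of carbon monoxide from a cyclic ketone to a diene.

Next, what one would expect from these structures alone. The forecaster reasoned that the two sides of C7 were unequal. It expected the chlorine on C6 to stabilise incipient radical or carbanionic character at the neighbouring C2. C2-C7 should therefore loosen first, and C4-C7 should lag behind while still breaking in the same passage. The forecaster assumed that the ring double bond would let the diene form by a simple electron shift. It concluded that the path should run in a single concerted passage, with one transition state and no intermediate.

The height of the barrier was guessed from the cost of the bonds. The forecaster argued that two strong carbon-carbon single bonds to the carbonyl carbon would have to stretch before the carbon monoxide triple bond gained its full strength. It thought the ring would lack the extra conjugation that could lower this cost.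

The position of the saddle should follow from the same stretching. The forecaster expected a late transition state, because the two bonds would have to stretch a long way before diene and carbon monoxide became recognisable. It reasoned that the reaction would likely cost energy, so the saddle point should resemble the fragments.

What to watch along the path: the height of the saddle, its place in the stretch in which the bonds change, and the timing of the two breaking bonds.

Conventions for these notes: barriers are counted from the minimum at the reactant end of the path; unless something else is named they are given in electronic energy, in the gas phase, at B3LYP-D3(BJ)/def2-SVP. For the bonds, by bond order is meant the Wiberg bond order in the IAO basis, by charge the IAO charge.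

Start with the pair of bonds to C7. At 50% of the stretch of the path in which the bonds change the electronic energy at B3LYP-D3(BJ)/def2-SVP in the gas phase is 55.1 kcal/mol above the minimum at the reactant end of the path, with C2-C7 at 2.11 Å (bond order 0.43), C4-C7 at 2.11 Å (0.43).

Where does the saddle itself stand? The transition state lies at 51% of the stretch of the path in which the bonds change. The blind forecast that the transition state would be late does not hold: judged by how far the bond changes have come, the transition state is central.

How high is it? The reaction crosses the saddle with a barrier in electronic energy above the minimum at the reactant end of the path at B3LYP-D3(BJ)/def2-SVP in the gas phase that comes to 55.2 kcal/mol. Alongside it stands a barrier in electronic energy above the minimum at the reactant end of the path at ωB97M-V/def2-TZVP//B3LYP-D3(BJ)/def2-SVP in the gas phase that comes to 57.7 kcal/mol. On the height: the blind forecast of 52.0 kcal/mol for the barrier in electronic energy above the minimum at the reactant end of the path at B3LYP-D3(BJ)/def2-SVP in the gas phase lies 3.2 kcal/mol under the calculated value.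

Now the timing of the two bonds to C7. C2-C7 reaches half of its change at 47% of the stretch of the path in which the bonds change, and C4-C7 reaches half of its change at 46% of that stretch. C4-C7 and C2-C7 are about equally far along at the transition state. The sequence: the blind forecast that C2-C7 would change before C4-C7 along the path does not hold: along the path C4-C7 and C2-C7 change together.

And the shape of the path? The forecast that the path would run in one stage holds: along the path the bonds change in one stage.

Past the saddle, look at the same two bonds again, and at what the energy does there.

At 74% of the stretch of the path in which the bonds change the electronic energy at B3LYP-D3(BJ)/def2-SVP in the gas phase is 48.1 kcal/mol above the minimum at the reactant end of the path, with C2-C7 at 2.39 Å (bond order 0.15), C4-C7 at 2.38 Å (0.15).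

The point at 74% of that stretch is not the path's end: its energy stands 18.0 kcal/mol above the minimum at the product end of the path.

The whole step comes with a 30.1 kcal/mol reaction energy in electronic energy between the minima at the two ends of the path at B3LYP-D3(BJ)/def2-SVP in the gas phase. On the same geometries the more reliable ωB97M-V/def2-TZVP gives this step a reaction energy of +25.6 kcal/mol.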